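I start with the drawn reactant, `[CH2:3]=[C:9](CC)[CH2:2][O:1][CH-:8][c:4]1ccccc1`. C8 carries the negative charge. It bears the phenyl ring through C4, and it is joined to the oxygen O1. O1 is joined to the methylene carbon C2. C2 sits on C9, which carries an ethyl group and a double bond to the terminal methylene carbon C3. Now the product, `[CH2:2]=[C:9](CC)[CH2:3][C@H:8]([O-:1])[c:4]1ccccc1`. I compare the two structures bond by bond. C3-C8 forms. C2-O1 breaks. C9-C2 rises to a double bond, and C3-C9 drops to a single bond. The negative charge now stands on O1, an alkoxide oxygen.

That settles what happens. Now I fix the geometries. The saddle point and the minima on both sides were optimised at B3LYP-D3(BJ)/def2-SVP in the gas phase. At that saddle point C8, O1, C2, C9 and C3 form a ring of five atoms, and C8-C4 lies outside it. Every other level here is a single point on those geometries. Two questions stay open. How high is the barrier at each level? How far does each barrier differ from the one at the geometry's own level?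

Barriers are counted from the reactant at its lowest located minimum; unless something else is named they are given in electronic energy, in the gas phase, at B3LYP-D3(BJ)/def2-SVP. I begin at home. The calculation gives a barrier of 6.4 kcal/mol in electronic energy above the reactant at its lowest located minimum at B3LYP-D3(BJ)/def2-SVP in the gas phase. From reactant to product, the step comes with a reaction energy of -25.2 kcal/mol in electronic energy between the separate, relaxed molecules of the two sides at B3LYP-D3(BJ)/def2-SVP in the gas phase.

I turn next to the level that keeps the basis set of the geometry's level. What does this single point say about the saddle point? It gives a barrier of 8.5 kcal/mol in electronic energy above the reactant at its lowest located minimum at PBE0-D3(BJ)/def2-SVP//B3LYP-D3(BJ)/def2-SVP in the gas phase. For the two ends of the step I write down a reaction energy of -25.9 kcal/mol in electronic energy between the separate, relaxed molecules of the two sides at PBE0-D3(BJ)/def2-SVP//B3LYP-D3(BJ)/def2-SVP in the gas phase. I note the shift at once: going from B3LYP-D3(BJ)/def2-SVP to PBE0-D3(BJ)/def2-SVP//B3LYP-D3(BJ)/def2-SVP, in electronic energy in the gas phase, raises the barrier, counted from the reactant at its lowest located minimum, by 2.1 kcal/mol.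

Last comes the level that differs in both functional and basis set. I ask the same questions again, in the same sequence. For the saddle point I now have a barrier of 11.6 kcal/mol in electronic energy above the reactant at its lowest located minimum at M06-2X/6-31G(d)//B3LYP-D3(BJ)/def2-SVP in the gas phase. The two ends of the step come out with a reaction energy of -27.1 kcal/mol in electronic energy between the separate, relaxed molecules of the two sides at M06-2X/6-31G(d)//B3LYP-D3(BJ)/def2-SVP in the gas phase. One entry remains: going from B3LYP-D3(BJ)/def2-SVP to M06-2X/6-31G(d)//B3LYP-D3(BJ)/def2-SVP, in electronic energy in the gas phase, raises the barrier, counted from the reactant at its lowest located minimum, by 5.1 kcal/mol.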